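Each partner carries its substituents on the labelled atoms. In the azide `N#Cc1ccc([N:7]=[N+:2]=[N-:3])cc1`, N7 bears a benzene ring with a cyano group in the para position, N2 is the central nitrogen with the formal positive charge, and N3 is the end nitrogen with the formal negative charge. In the alkene `C/[CH:1]=[CH:6]\C=O`, C1 bears a methyl group and C6 bears an aldehyde group, and the two substituents stand cis across the double bond.

The step as drawn is `N#Cc1ccc([N:7]=[N+:2]=[N-:3])cc1.C/[CH:1]=[CH:6]\C=O>>C[C@@H:1]1[N:7](c2ccc(C#N)cc2)[N:2]=[N:3][C@@H:6]1C=O`. The step drawn here, read from left to right, is a 1,3-dipolar cycloaddition of an azide to an alkene. N7-C1 and N3-C6 are the two bonds that form. C1-C6 drops to a single bond, and so does N7-N2. The product has a five-membered ring made up of C1, N7, N2, N3 and C6.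

The saddle point of this step and the minima on both sides were optimised at B3LYP-D3(BJ)/def2-SVP in the gas phase. At the saddle point the reacting atoms form a ring of five atoms, and the form is s-cis: the carbonyl group on C6 has its oxygen on the same side of its bond to C6 as the double bond C1-C6. Every other level in this discussion is a single point on those structures. What does each of those levels do to the barrier of this one saddle point? How high does the barrier then stand at each level, and what reaction energy belongs to it?

Unless something else is named, an energy here is an electronic energy at B3LYP-D3(BJ)/def2-SVP in the gas phase and a barrier is counted from the separated molecules. Consider first a change of both functional and basis set: going from B3LYP-D3(BJ)/def2-SVP to PBE0-D3(BJ)/def2-TZVP//B3LYP-D3(BJ)/def2-SVP, in electronic energy in the gas phase, raises the barrier, counted from the separated molecules, by 2.6 kcal/mol. A second change of that kind has this effect: going from B3LYP-D3(BJ)/def2-SVP to ωB97M-V/def2-TZVP//B3LYP-D3(BJ)/def2-SVP, in electronic energy in the gas phase, raises the barrier, counted from the separated molecules, by 5.5 kcal/mol. Three of the levels share one functional and differ in basis set. For the first of these three, going from B3LYP-D3(BJ)/def2-SVP to ωB97X-D/def2-SVP//B3LYP-D3(BJ)/def2-SVP, in electronic energy in the gas phase, raises the barrier, counted from the separated molecules, by 4.0 kcal/mol. For the second, going from B3LYP-D3(BJ)/def2-SVP to ωB97X-D/6-311+G(d,p)//B3LYP-D3(BJ)/def2-SVP, in electronic energy in the gas phase, raises the barrier, counted from the separated molecules, by 4.7 kcal/mol. For the third, going from B3LYP-D3(BJ)/def2-SVP to ωB97X-D/def2-TZVP//B3LYP-D3(BJ)/def2-SVP, in electronic energy in the gas phase, raises the barrier, counted from the separated molecules, by 7.6 kcal/mol.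

The barriers themselves come in the same order, opening with the level of the geometry. The calculation gives an 11.3 kcal/mol barrier above the separated molecules, in electronic energy at B3LYP-D3(BJ)/def2-SVP in the gas phase. The next entry is a 13.9 kcal/mol barrier above the separated molecules, in electronic energy at PBE0-D3(BJ)/def2-TZVP//B3LYP-D3(BJ)/def2-SVP in the gas phase. Then comes a 16.8 kcal/mol barrier above the separated molecules, in electronic energy at ωB97M-V/def2-TZVP//B3LYP-D3(BJ)/def2-SVP in the gas phase. The three levels with the shared functional give, in turn, a 15.3 kcal/mol barrier above the separated molecules, in electronic energy at ωB97X-D/def2-SVP//B3LYP-D3(BJ)/def2-SVP in the gas phase. The second of them gives a 16.0 kcal/mol barrier above the separated molecules, in electronic energy at ωB97X-D/6-311+G(d,p)//B3LYP-D3(BJ)/def2-SVP in the gas phase. The third gives an 18.9 kcal/mol barrier above the separated molecules, in electronic energy at ωB97X-D/def2-TZVP//B3LYP-D3(BJ)/def2-SVP in the gas phase.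

What of the two ends of the step, the separated reactants and the product? The computed value to begin with is a reaction energy that comes to -23.5 kcal/mol between the separate, relaxed molecules of the two sides, in electronic energy at B3LYP-D3(BJ)/def2-SVP in the gas phase. Beside it stands a reaction energy that comes to -27.3 kcal/mol between the separate, relaxed molecules of the two sides, in electronic energy at PBE0-D3(BJ)/def2-TZVP//B3LYP-D3(BJ)/def2-SVP in the gas phase. The next value is a reaction energy that comes to -28.4 kcal/mol between the separate, relaxed molecules of the two sides, in electronic energy at ωB97M-V/def2-TZVP//B3LYP-D3(BJ)/def2-SVP in the gas phase. The shared functional then contributes a reaction energy that comes to -31.2 kcal/mol between the separate, relaxed molecules of the two sides, in electronic energy at ωB97X-D/def2-SVP//B3LYP-D3(BJ)/def2-SVP in the gas phase. Its second basis set brings a reaction energy that comes to -28.7 kcal/mol between the separate, relaxed molecules of the two sides, in electronic energy at ωB97X-D/6-311+G(d,p)//B3LYP-D3(BJ)/def2-SVP in the gas phase. Its third brings a reaction energy that comes to -25.4 kcal/mol between the separate, relaxed molecules of the two sides, in electronic energy at ωB97X-D/def2-TZVP//B3LYP-D3(BJ)/def2-SVP in the gas phase.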